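What do the drawn structures show before any number is asked for? In `C/C=[CH:6]\[N+:1](=C\N)[O-:7]` the nitrogen N1 carries three things: the oxide oxygen O7, a double bond to a carbon that bears an amino group, and the alkenyl carbon C6, which is one end of a propenyl group. N1 has a formal positive charge and O7 a formal negative one. In `C/C=[CH:6]\[O:7]/[N:1]=C\N` the formal charges are gone and the propenyl group hangs on oxygen. The bookkeeping is short: C6-N1 breaks and C6-O7 forms, while N1 and O7 stay joined throughout. C6 therefore has to pass from one atom to its direct neighbour.

What would one expect of such a shift from the structures alone? The forecaster reasoned that a migration of carbon between adjacent atoms should be electronically unfavourable, so the climb should be difficult. It reasoned that the alkenyl group could help by spreading out the character building on C6, and that the amino group would steady the reactant. The forecaster argued that C6 would have to detach from nitrogen before oxygen could catch it, so breaking should run ahead of forming. Both partial bonds were expected to be long at the saddle point.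

How long are they? The optimised saddle point has lengths of 1.67 Å for C6-O7 and 1.56 Å for C6-N1 at the transition state. For reference, the breaking bond starts as C6-N1 measuring 1.43 Å at the reactant end of the path, and the forming one ends as C6-O7 measuring 1.36 Å at the product end of the path. On the oxygen side, the blind forecast of 2.00 Å for C6-O7 at the transition state was 0.33 Å too long. The forecast of 2.10 Å for C6-N1 was 0.54 Å too long.

How far has each bond changed? A definition is needed here: the bond orders are of Wiberg's kind, in the IAO basis and the charges are IAO charges, at B3LYP-D3(BJ)/def2-SVP. By that yardstick, C6-O7 has covered 45% of the way to its product bond order at the transition state, and C6-N1 has covered 31% of the way to its product bond order. The blind forecast that C6-N1 would be further along than C6-O7 at the transition state has the numbers leaning against it: they put C6-O7 ahead, though not by enough on every measure for a firm call. Where between the two ends does the saddle point lie? In the calculation the transition state is early, and along the path the bonds change in one stage.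

Does charge move as C6 crosses over? The oxygen goes from -0.58 e on O7 at the reactant end of the path to -0.44 e on O7 at the transition state. The nitrogen goes from 0.20 e on N1 at the reactant end of the path to -0.03 e on N1 at the transition state.

Only now the energies, and their convention comes with them: the level is ωB97M-V/def2-TZVP//B3LYP-D3(BJ)/def2-SVP in the gas phase and the energies are given in electronic energy, unless something else is named; a barrier is counted from the minimum at the reactant end of the path. The step ends at a reaction energy of -9.8 kcal/mol in electronic energy between the minima at the two ends of the path at ωB97M-V/def2-TZVP//B3LYP-D3(BJ)/def2-SVP in the gas phase. How high is the pass? The calculation finds a 51.0 kcal/mol barrier in electronic energy above the minimum at the reactant end of the path at ωB97M-V/def2-TZVP//B3LYP-D3(BJ)/def2-SVP in the gas phase. As to that height, the blind forecast of 39.0 kcal/mol for the barrier in electronic energy above the minimum at the reactant end of the path at ωB97M-V/def2-TZVP//B3LYP-D3(BJ)/def2-SVP in the gas phase was 12.0 kcal/mol too low.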